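Reading `C[c:9]1[n:7][n:1][cH:4][n:10][n:8]1.CC[C:6](C(=O)OC)=[CH2:3]>>CC[C@@:6]1(C(=O)OC)[C@H:4]2[N:1]=[N:7][C@:9](C)([N:8]=[N:10]2)[CH2:3]1` from the left, the reacting carbons of the ring are C9, which carries a methyl group, and C4, which carries a hydrogen. On the alkene, C6 carries an ethyl group and a methyl ester, and C3 is an unsubstituted methylene end. As drawn, from left to right, this step is a Diels-Alder reaction of an azine with an alkene or allene. The azine `C[c:9]1[n:7][n:1][cH:4][n:10][n:8]1` is a six-membered ring of four nitrogens and two carbons, with its nitrogens in two adjacent pairs. The alkene `[CH2:3]=[C:6](CC)C(=O)OC` is an unsaturated ester, its carbonyl carbon attached directly to the double bond. The product `CC[C@:6]1(C(=O)OC)[CH2:3][C@:9]2(C)[N:7]=[N:1][C@H:4]1[N:10]=[N:8]2` is a single bicyclic molecule holding every atom of both starting molecules. C9-C3 forms between the methyl-bearing carbon of the ring and the methylene end. C4-C6 forms between the ring carbon with the hydrogen and the alkene carbon with the ethyl and ester groups. No two bonded atoms come apart in this step. C3-C6 drops to a single bond. C9-N7, C9-N8, N1-C4 and N10-C4 each drop to a single bond. N7-N1 and N8-N10 each rise to a double bond. C4 and C9 are the bridgeheads of the product, spanned by three bridges: N1-N7, N8-N10 and C3-C6. C6 is now bonded to four carbons. The product is drawn with defined stereochemistry at C4, C6 and C9. The level is B3LYP-D3(BJ)/def2-SVP in the gas phase, for geometries and harmonic frequencies too; the class is one in which two molecules become one; each reaction energy is the difference between the separate, relaxed molecules of the two sides: what the product side has, less what the reactant side has; 298.15 K, every species an ideal gas at 1 atm. A correction of +19.5 kcal/mol leads from this step's reaction energy of -19.7 kcal/mol in electronic energy to -0.2 kcal/mol in free energy. By itself the entropy term is +16.7 kcal/mol: of two molecules' translation and rotation only one molecule's is left in the product; the rest of the correction, +2.8 kcal/mol, is zero-point energy and thermal enthalpy. Taking every class together, over 22,021 computed steps in which two molecules become one, none larger than 28 non-hydrogen atoms, the middle one of the corrections is +18.1 kcal/mol; four in five stay between +16.1 kcal/mol and +19.7 kcal/mol; for a step whose class is not counted, that gives: electronic reaction energy plus 18.1 kcal/mol, margin 2.0 kcal/mol. That count is mostly of cycloadditions, though, and a whole class of any kind can lie outside its margin, often at about 15 kcal/mol. The 586 steps counted for this class have their median correction at +18.7 kcal/mol, and four in five of the corrections lie between +17.4 kcal/mol and +20.2 kcal/mol; this step's own correction lies inside that range. The class's rule gives a further step's reaction energy in free energy as its electronic reaction energy plus 18.7 kcal/mol, give or take 1.5 kcal/mol (how far that range reaches from its median); what the margin covers is the correction's spread, not the error of a reaction energy. For this step the coarser estimate is -1.6 kcal/mol, the computed value -0.2 kcal/mol: 1.4 kcal/mol away, inside the coarser rule's margin of 2.0 kcal/mol. With the class known, -19.7 kcal/mol plus 18.7 kcal/mol comes to -1.0 kcal/mol, which leaves 0.8 kcal/mol to the computed -0.2 kcal/mol, inside the class's margin of 1.5 kcal/mol; the nearer estimate is the class's.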